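The first thought on seeing `[CH:3]#[N+:2][CH2-:7].COC(OC)[C:4]#[CH:9]>>COC(OC)[C:4]1=[CH:9][CH2:7][N:2]=[CH:3]1` concerns the charges as drawn: N2 bears a positive charge and C7, at the end of the three-atom chain, a negative one. C3 is bonded to N2 by a triple bond, and C4 is bonded to C9 by another. C4 carries the carbon with the two methoxy groups, while C9 carries only hydrogen.

As drawn, from left to right, this step is a 1,3-dipolar cycloaddition of a nitrile ylide to an alkyne.

Partner A is `[CH:3]#[N+:2][CH2-:7]`, which bears N2, C3 and C7, and partner B is `[CH:9]#[C:4]C(OC)OC`, which bears C4 and C9. Two new bonds form, C3-C4 and C7-C9. The product `COC(OC)[C:4]1=[CH:9][CH2:7][N:2]=[CH:3]1` contains a five-membered ring. In that product, C4 and C9 are joined by a double bond and N2 and C3 by another.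

The forecaster reasoned that partner A would act as the nucleophile. It pictured the main interaction as running from C7 into the empty pi orbital of partner B. That orbital was thought to have its larger coefficient on the unsubstituted C9. C7-C9 should therefore be the more advanced bond and the shorter of the two. C3-C4 should stay the longer one since the forecaster judged C3 the less nucleophilic end of the dipole (probably wrongly, as this carbon is usually the more nucleophilic end of a simple nitrile ylide) and C4 the more substituted alkyne carbon. The forecaster argued that a dipole this reactive and a closure this exothermic should give an early transition state with both new bonds still long. It expected the same two features to keep the barrier above the complex down.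

The calculation locates a saddle point with a single imaginary frequency of 369i cm-1, and the path has a single stage. In the motion across that saddle point, of the stretching of the two forming bonds in the imaginary mode, C3-C4 makes up 51%. The optimised structure has a C3-C4 distance of 2.38 Å at the transition state. The forecast of 2.55 Å for C3-C4 proved 0.17 Å too long. The other forming bond shows a C7-C9 distance of 2.55 Å. The forecast of 2.20 Å for C7-C9 proved 0.35 Å too short. Set side by side, C7-C9 at the transition state, 2.55 Å, is longer than C3-C4, 2.38 Å. For scale, the finished ring has a C3-C4 distance of 1.48 Å at the product end of the path and a C7-C9 distance of 1.50 Å.

How far have the bonds come at the saddle point? The charges are IAO charges and the bond orders are of Wiberg's kind, in the IAO basis, at B3LYP-D3(BJ)/def2-SVP. The two forming bonds carry a C3-C4 bond order of 0.21 at the transition state and a C7-C9 bond order of 0.20. Within the two partners, the structure shows a C4-C9 bond order of 2.66 and an N2-C7 bond order of 1.49. In terms of progress, the two forming bonds have made 19% of their change in bond order on average. The computed structure has a synchronicity of 1.00 at the transition state, and at the transition state, C7-C9 and C3-C4 are about equally far along. The blind forecast that the transition state would be early holds: this is an early transition state. Charge moves between the partners as well: partner A has given up 0.11 e of charge at the transition state, and partner B has taken up 0.11 e of charge at the transition state.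

Energies come last. Unless something else is named, barriers are counted from the complex of the two partners and given in electronic energy with zero-point energy, in the gas phase, at ωB97M-V/def2-TZVP//B3LYP-D3(BJ)/def2-SVP. For the whole step, the calculation finds a reaction energy of -88.2 kcal/mol at ωB97M-V/def2-TZVP//B3LYP-D3(BJ)/def2-SVP in the gas phase, in electronic energy with zero-point energy, between the minima at the two ends of the path. The price of reshaping the partners enters next: the electronic distortion energy of partner B at B3LYP-D3(BJ)/def2-SVP in the gas phase, 5.8 kcal/mol, is smaller than that of partner A, 9.2 kcal/mol. Set against that price is an electronic interaction energy of -10.7 kcal/mol between the two distorted partners at the transition state at B3LYP-D3(BJ)/def2-SVP in the gas phase. The 9.2 kcal/mol of electronic energy to distort partner A, the 5.8 kcal/mol of electronic energy to distort partner B and the electronic interaction energy of -10.7 kcal/mol between them add up to the barrier of 4.3 kcal/mol in electronic energy above the separated molecules at B3LYP-D3(BJ)/def2-SVP in the gas phase. Counted from the complex, the climb comes out as an 11.3 kcal/mol barrier at ωB97M-V/def2-TZVP//B3LYP-D3(BJ)/def2-SVP in the gas phase, in electronic energy with zero-point energy, above the complex of the two partners. The blind forecast of 8.0 kcal/mol for the barrier in electronic energy with zero-point energy above the complex of the two partners at ωB97M-V/def2-TZVP//B3LYP-D3(BJ)/def2-SVP in the gas phase proved 3.3 kcal/mol too low.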